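You asked how much of a climb this step takes, and the drawing is where to begin: `[Pd:3]<-1(<-[CH:4](=[CH2:5]1)C#N)([Br:6])([c:2]1cccc2sc(nc21)NC(c1nc(N/C(N)=N\[H])sc1)=O)<-[P:1](C1CCCCC1)(C1CCCCC1)C1CCCCC1>>[Pd:3]<-1([Br:6])(<-[P:1](C2CCCCC2)(C2CCCCC2)C2CCCCC2)[C@@H:4]([CH2:5][c:2]12cccc1c2nc(s1)NC(=O)c1csc(n1)N/C(=N\[H])N)C#N`. Start at the guanidine at the far end of the arm. Its nitrogen is bonded to a thiazole ring, which carries an amide carbonyl, and the amide nitrogen leads on to a benzothiazole. On the benzene ring of that benzothiazole stands C2, bonded to Pd3, with the fusion carbon that carries the ring nitrogen beside it. An arrow shows a ligand atom that lends electrons to the metal, and neighbouring carbons with arrows are held side-on as one unit. The side-on unit here is the alkene C4-C5, with a nitrile on C4 and C5 as its terminal carbon. At the start Pd3 holds tricyclohexylphosphine and bromide. The step is an insertion of an alkene into a bond between palladium and an aryl carbon. In the drawing C2-C5 forms while Pd3-C5 breaks and Pd3-C2 loosens. OrbMol v2 (a neural network potential) gave both geometries and energies. At the start C2 stands across Pd3 from Br6, at the end C4 from P1, and no rearranged form was calculated. The alkene starts near the plane of the other ligands, so no turn from an upright form is in the barrier. At the end C2 still fills a site on Pd3, and the drawing gives this looser hold as an arrow.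

The forecaster saw the drawing, the kind of step, the method and a note on the starting form, but no number. The forecaster reasoned that the alkene already lay near the coordination plane and cis to C2, leaving little reorganisation before the aryl carbon moved onto C5, and that this placed the metal on the nitrile-bearing C4, an electronically favoured outcome. The cyano group, it judged, made the alkene a good acceptor of electrons from the metal, which steadied the starting complex somewhat, yet also made C5 electrophilic toward the incoming aryl group. The forecaster judged that the neutral complex, with bromide staying opposite C2, left the alkene less activated than on a charged metal, and that this pointed to a middling barrier rather than a very low one. The bulky phosphine opposite the alkene loosened the alkene's hold a little and crowded the metal, which it took as help for insertion, while the ring fusion beside C2 added some pressure and urged the aryl ring to turn out of the plane, and the long amide and guanidine arm it set aside as remote, acting mainly through weak contacts. It called the step clearly downhill, as a weak metal-alkene hold and a carbon pi bond gave way to a strong carbon-carbon sigma bond and a stabilised alkyl-metal bond. The site that opened, it thought, could be partly refilled by the nearby ring nitrogen or by the arene. At the top it pictured a cyclic core of metal, C2, C5 and C4, with Pd3-C2 only slightly stretched from its starting length.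

Now for what the calculation found. At the outset C2-C5 is 2.83 Å, at the top 1.98 Å, at the finish 1.52 Å. For C2-C5 at the transition state the forecast came to 2.00 Å, 0.02 Å too long. Pd3-C2 is 2.01 Å at the outset and 2.11 Å at the top. For Pd3-C2 at the transition state the guess, 2.11 Å, equals what was computed. Pd3-C5 goes from 2.42 Å at the outset to 2.34 Å at the top and to 2.74 Å at the finish. At the top Pd3-C4 is 2.12 Å, at the finish 2.05 Å. C4-C5 passes from 1.35 Å at the outset to 1.42 Å at the top and to 1.52 Å at the finish. Pd3-P1 passes from 2.30 Å at the outset to 2.35 Å at the top and to 2.42 Å at the finish. Pd3-Br6 runs from 2.54 Å through 2.48 Å at the top to 2.44 Å. At the top the angle P1-Pd3-Br6 comes to 91°; it is 93° at the outset and 93° at the finish. OrbMol v2 aims to copy ωB97M-V/def2-TZVPD; a small network taught at that level on similar steps corrected its electronic energies. That brings us to your question. The scale is gas-phase electronic energy, from the first minimum, if nothing else is said. The step takes a climb of 11.4 kcal/mol in electronic energy to the saddle point. The barrier belongs to one initial conformer. On the barrier in electronic energy the forecaster gave 17.0 kcal/mol, which is 5.6 kcal/mol too high. Beside it stands a barrier that comes to 12.1 kcal/mol in free energy (298 K, one atmosphere, low modes after Grimme). The correction enters the electronic energy only, and the thermal terms are the potential's own. The step ends 9.9 kcal/mol below its start in electronic energy. For end minus start in electronic energy the forecast came to -15.0 kcal/mol, 5.1 kcal/mol too low. That leaves 21.3 kcal/mol in electronic energy for the reverse step. In free energy at 298 K the end lies at -9.3 kcal/mol against the start.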